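`CC(C)(C)[C@@H:5]([O:9][CH:6]=[CH2:4])[CH:8]=[CH2:1]`

Student: What happens to this rearrangement when the tert-butyl group on C5 is replaced by a trimethylsiloxy group?

Tutor: Start with the bonds that have to change. C4-C1 forms and O9-C5 breaks, in the same step. Read the reactant along its chain: C4 is double-bonded to C6, C6 is joined to O9, O9 to C5, C5 to C8, and C8 is double-bonded to C1. The two ends of that chain, C4 and C1, are the atoms that meet. C6-O9 rises to a double bond and C5-C8 rises to a double bond, while C4-C6 drops to a single bond and C8-C1 drops to a single bond. The tert-butyl member is `[CH2:4]=[CH:6][O:9][C@@H:5]([CH:8]=[CH2:1])C(C)(C)C` and the trimethylsiloxy member is `[CH2:4]=[CH:6][O:9][C@@H:5]([CH:8]=[CH2:1])O[Si](C)(C)C`. The group that varies sits on C5, one end of the bond that breaks, and it is the only difference between the two.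

Two questions are open. How high is the barrier in each member, and what differs at the transition state?

Take the energy now. What follows is electronic energy at ωB97M-V/def2-TZVP on geometries from B3LYP-D3(BJ)/def2-SVP in the gas phase wherever nothing else is named, with each barrier counted from the reactant at its lowest located minimum. In the calculation, going from the trimethylsiloxy member to the tert-butyl member raises the barrier in electronic energy above the reactant at its lowest located minimum at ωB97M-V/def2-TZVP//B3LYP-D3(BJ)/def2-SVP in the gas phase by 3.5 kcal/mol, from 32.5 kcal/mol to 36.0 kcal/mol.

Now to the two transition states, where the six reacting atoms form a ring of six atoms, a boat, in each member. Bond orders are Wiberg bond orders in the IAO basis and charges are IAO charges, at B3LYP-D3(BJ)/def2-SVP. The group stands on C5. How does O9-C5 compare with C4-C1 in each member? O9-C5 is further along than C4-C1 at the transition state of the tert-butyl member, and at the transition state of the trimethylsiloxy member, O9-C5 is further along than C4-C1. Across the whole set of changes, the two members are about the same in the mean share of their change in bond order that the two forming and breaking bonds have made and the charge on C1, all at the transition state. As for the place on the path, the transition state is central in both members.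

How evenly do the two bonds change? The synchronicity at the transition state of the trimethylsiloxy member, 0.50, is smaller than that at the transition state of the tert-butyl member, 0.61.

What charge sits on C5, the atom that carries the group? The charge on C5 at the transition state of the tert-butyl member, 0.03 e, is more negative than that at the transition state of the trimethylsiloxy member, 0.23 e.

Where does the step end? Computed for the finished step, the reaction energy in electronic energy between the separate, relaxed molecules of the two sides at ωB97M-V/def2-TZVP//B3LYP-D3(BJ)/def2-SVP in the gas phase for the trimethylsiloxy member, -15.4 kcal/mol, and that for the tert-butyl member, -16.3 kcal/mol, are about the same.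

Computed a second way, the barrier in electronic energy above the reactant at its lowest located minimum at B3LYP-D3(BJ)/def2-SVP in the gas phase for the trimethylsiloxy member, 24.3 kcal/mol, is lower than that for the tert-butyl member, 29.2 kcal/mol.

One atom remains, O9, the other end of the bond that breaks. The charge on O9 at the transition state of the tert-butyl member, -0.45 e, is more positive than that at the transition state of the trimethylsiloxy member, -0.49 e.

Does the charge on O9 at the transition state go along with the barrier in this pair?

In this pair the lower barrier in electronic energy above the reactant at its lowest located minimum at ωB97M-V/def2-TZVP//B3LYP-D3(BJ)/def2-SVP in the gas phase goes with the more negative charge on O9 at the transition state.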